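What is there to go on? Only the drawing: `c1(c(=O)[nH]c(=O)n(c1)[C@@H]1O[C@H](CO)[C@H](C1)O)-c1cc[c:9](s1)[CH:3]=[CH2:2].F[C:5](F)F>>[C@H]1([C@@H](CO)O[C@@H](n2cc(c([nH]c2=O)=O)-c2s[c:9]([CH:3][CH2:2][C:5](F)(F)F)cc2)C1)O`. The forecaster thought of the trifluoromethyl radical attacking C2, the terminal carbon of the vinyl group on a thiophene ring. The change drawn is an addition of a carbon radical to the methylene end of a vinyl arene.

What would such an addition trade? The forecaster reasoned that a new carbon-carbon sigma bond would form at the expense of the weaker pi bond. It expected the resulting radical on C3 to be strongly stabilised by delocalisation through the thiophene and toward the uracil-type ring.

What of the two partners? The forecaster pictured the trifluoromethyl radical as highly reactive and electrophilic. It expected the vinyl thiophene to behave as an electron-rich, easily polarised alkene. Polar and enthalpic effects should both favour the addition. The forecaster concluded that the step should be strongly exothermic.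

What would that mean for the transition state? The forecaster inferred that it should be very early. The alkene should hardly be distorted, and the forming C2-C5 bond should remain long.

And the free energy barrier? The forecaster expected a positive one. It assumed that giving up part of the weak association of the partners would add slightly to the climb. Stiffened soft modes should add a further cost.

What does the calculation say? The terms come first: the measure is gas-phase free energy (298 K and 1 atm, Grimme's treatment of low modes), from the complex of the two partners. Behind geometries and energies stands a neural network potential named OrbMol v2.

What energy lies between reactant and product? The step comes with a -44.9 kcal/mol reaction energy between the path's two minima. And how high is the climb? The calculated step has a barrier of 3.3 kcal/mol. The blind guess of 3.0 kcal/mol for the barrier turned out 0.3 kcal/mol too low. The start is one located arrangement of the partners, in one conformer, which need not be the lowest.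

The drawings fix what must change: C2-C5 forms, and C2-C3 falls to a single bond. Which lengths describe the two sides? The calculation shows C2-C3 of length 1.33 Å at the reactant end of the path, beside a C3-C9 length of 1.46 Å at the start of the path. On the other side stand C2-C3 at 1.50 Å at the product end, C3-C9 at 1.37 Å at the product end of the path and C2-C5 at 1.51 Å at the product end of the path.

What does the saddle point look like? The optimised structure has C2-C3 at 1.34 Å at the transition state and C3-C9 at 1.45 Å in the transition structure. And the new bond? That same structure holds C2-C5 at 2.68 Å in the transition state. The forecast of 2.40 Å for C2-C5 came out 0.28 Å too short. The potential mimics ωB97M-V with def2-TZVPD.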